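I start at the reactant end, with two partners and every bond still as drawn on the left. Here is the step: `C1CC1[N+:5]#[C-:2].CS[c:11]1[n:8][n:1][c:7](SC)[n:4][n:9]1>>CS[C@@:11]12/[C:2](=[N:5]\C3CC3)[C@@:7](SC)([N:1]=[N:8]1)[N:4]=[N:9]2`. As drawn, from left to right, this step is a [4+1] cycloaddition of an isocyanide to a 1,2,4,5-tetrazine.

I read the left side now. Take the isocyanide. C2 is its terminal carbon, and C2 is bonded to N5 alone. N5 carries the cyclopropyl group. Now the other partner. It is a six-membered ring of two carbons and four nitrogens. C11 and C7 are the carbons, and they stand opposite each other. Each carries a methyl group through sulfur. C11 is bonded to N8 and N9. C7 is bonded to N1 and N4. N1-N8 and N9-N4 complete the ring.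

Now the right side. Two bonds form, C2-C11 and C2-C7. So C2 ends up bridging the two ring carbons. C2 keeps N5, now through a double bond. C11-N8, C11-N9, C7-N1 and N4-C7 each drop to a single bond. N1-N8 and N9-N4 each gain double-bond character. C11 and C7 each end with four neighbours: sulfur, C2 and two nitrogens.

That is my map. Now I walk it. Before I do, I fix the terms: unless something else is named, an energy here is an electronic energy at B3LYP-D3(BJ)/def2-SVP in the gas phase and a barrier is counted from the complex of the two partners. And by bond order is meant the Wiberg bond order in the IAO basis, by charge the IAO charge.

My eye goes to C2, C11 and C7. At 26% of the stretch of the path in which the bonds change, the electronic energy at B3LYP-D3(BJ)/def2-SVP in the gas phase is 17.3 kcal/mol above the complex of the two partners, with C2-C11 at 2.31 Å (bond order 0.14), C2-C7 at 2.34 Å (0.13).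

I stay with C2 and move on to the top of the path. How high is the barrier? The climb comes out as a 24.4 kcal/mol barrier at B3LYP-D3(BJ)/def2-SVP in the gas phase, in electronic energy, above the complex of the two partners. Beside it stands a 25.2 kcal/mol barrier at ωB97M-V/def2-TZVP//B3LYP-D3(BJ)/def2-SVP in the gas phase, in electronic energy, above the complex of the two partners.

I commit to that height and ask for the place. Where does the transition state lie? Early or late is judged here by the bond orders: on average the two forming bonds have come 50% of their way at the transition state (early under 40%, late over 60%), which makes it central; the place on the way, in per cent of the stretch, is a second measure. On the second measure, 49% of the stretch of the path in which the bonds change lies before the transition state. The path runs in one stage.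

Then I read C2-C11 and C2-C7 once more, on the product side of the transition state. At 76% of the stretch of the path in which the bonds change, the electronic energy at B3LYP-D3(BJ)/def2-SVP in the gas phase is 19.4 kcal/mol above the complex of the two partners, with C2-C11 at 1.63 Å (bond order 0.76), C2-C7 at 1.77 Å (0.65). The point at 76% of that stretch is not the path's end: its energy stands 6.4 kcal/mol above the minimum at the product end of the path. The calculation gives a 13.0 kcal/mol reaction energy at B3LYP-D3(BJ)/def2-SVP in the gas phase, in electronic energy, between the minima at the two ends of the path.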